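The reaction at issue is `CC(=O)O/[C:1](=[CH:4]/[N-:10][N+:9]#[C:7]C)[CH3:6]>>CC(=O)O[C:1](/[CH:4]=[N:10]\[N:9]=[CH:7]\C)=[CH2:6]`. On the left, C1 carries three groups: an acetoxy group through oxygen, the methyl carbon C6 and, by a double bond, C4. C4 bears one hydrogen and is joined to N10, the negatively charged end of the dipole. N10 is joined to N9, which carries the positive charge and a triple bond to C7, and C7 carries a methyl group of its own. H6 stands on C6 in the reactant and on C7 in the product, so these are the two carbons between which it passes. The acetoxy group stands on C1 on both sides of the arrow, next to C6, the carbon that gives up H6. Of the drawn bonds, H6-C7 forms and H6-C6 breaks. In the same step, C6-C1 and C4-N10 each rise to a double bond and C1-C4 drops to a single bond. N9-C7, triple on the left, is drawn double on the right.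

The step drawn here, read from left to right, is a [1,6] shift of hydrogen from a methyl group, cis to the dipole on the far carbon of the vinyl group, to the nitrile carbon of an N-vinyl nitrile imine, giving an azine. This shift is one of two rival steps of this nitrile imine, and this calculation does not show it to beat the other, ring closure to a 4H-pyrazole.

Two questions stay open for this one saddle point. How high is the barrier for the passage of H6 from C6 to C7? And how far does that number differ from one level to another?

The saddle point and the minima on both sides were optimised at B3LYP-D3(BJ)/def2-SVP, and every other level in this discussion is a single point on those geometries. What follows is electronic energy at B3LYP-D3(BJ)/def2-SVP in the gas phase, with each barrier counted from the minimum at the reactant end of the path, wherever nothing else is named. For the passage of H6 the calculation finds a 19.9 kcal/mol barrier at B3LYP-D3(BJ)/def2-SVP in the gas phase, in electronic energy, above the minimum at the reactant end of the path. The step as a whole comes to a reaction energy of -22.6 kcal/mol at B3LYP-D3(BJ)/def2-SVP in the gas phase, in electronic energy, between the minima at the two ends of the path. Each level that comes next is set against that barrier.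

A close relative by name comes first, on another basis set. On the same geometries it has a 21.7 kcal/mol barrier at B3LYP/6-31G(d)//B3LYP-D3(BJ)/def2-SVP in the gas phase, in electronic energy, above the minimum at the reactant end of the path. For the step as a whole it has a reaction energy of -22.0 kcal/mol at B3LYP/6-31G(d)//B3LYP-D3(BJ)/def2-SVP in the gas phase, in electronic energy, between the minima at the two ends of the path. Going from B3LYP-D3(BJ)/def2-SVP to B3LYP/6-31G(d)//B3LYP-D3(BJ)/def2-SVP, in electronic energy in the gas phase, raises the barrier, counted from the minimum at the reactant end of the path, by 1.8 kcal/mol.

A second functional comes next, on the basis set of the optimisation, and the saddle point there stands at a 19.1 kcal/mol barrier at PBE0-D3(BJ)/def2-SVP//B3LYP-D3(BJ)/def2-SVP in the gas phase, in electronic energy, above the minimum at the reactant end of the path. The two minima are separated by a reaction energy of -21.1 kcal/mol at PBE0-D3(BJ)/def2-SVP//B3LYP-D3(BJ)/def2-SVP in the gas phase, in electronic energy, between the minima at the two ends of the path. Going from B3LYP-D3(BJ)/def2-SVP to PBE0-D3(BJ)/def2-SVP//B3LYP-D3(BJ)/def2-SVP, in electronic energy in the gas phase, moves the barrier, counted from the minimum at the reactant end of the path, by 0.8 kcal/mol: the two values count as about the same.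

With another basis set under that same functional, the same geometries give a 19.2 kcal/mol barrier at PBE0-D3(BJ)/def2-TZVP//B3LYP-D3(BJ)/def2-SVP in the gas phase, in electronic energy, above the minimum at the reactant end of the path. The two minima now stand apart by a reaction energy of -22.3 kcal/mol at PBE0-D3(BJ)/def2-TZVP//B3LYP-D3(BJ)/def2-SVP in the gas phase, in electronic energy, between the minima at the two ends of the path. Going from B3LYP-D3(BJ)/def2-SVP to PBE0-D3(BJ)/def2-TZVP//B3LYP-D3(BJ)/def2-SVP, in electronic energy in the gas phase, moves the barrier, counted from the minimum at the reactant end of the path, by 0.7 kcal/mol: the two values count as about the same.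

Last stands a level that differs in both functional and basis set, with a 22.3 kcal/mol barrier at M06-2X/6-311+G(d,p)//B3LYP-D3(BJ)/def2-SVP in the gas phase, in electronic energy, above the minimum at the reactant end of the path. The step as a whole there comes to a reaction energy of -26.6 kcal/mol at M06-2X/6-311+G(d,p)//B3LYP-D3(BJ)/def2-SVP in the gas phase, in electronic energy, between the minima at the two ends of the path. Going from B3LYP-D3(BJ)/def2-SVP to M06-2X/6-311+G(d,p)//B3LYP-D3(BJ)/def2-SVP, in electronic energy in the gas phase, raises the barrier, counted from the minimum at the reactant end of the path, by 2.4 kcal/mol.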